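`[CH:2]#[N+:5][CH2-:9].CS[C:3](C)=[CH2:8]>>CS[C@@:3]1(C)[CH:2]=[N:5][CH2:9][CH2:8]1`

`[CH:2]#[N+:5][CH2-:9].C[C:3](C=O)=[CH2:8]>>C[C@@:3]1(C=O)[CH:2]=[N:5][CH2:9][CH2:8]1`

Read from left to right, both reactions drawn here are of one class: each is a 1,3-dipolar cycloaddition of a nitrile ylide to an alkene.

Single change: the group on C3 of the alkene, a methylthio group in the methylthio member, a formyl group in the formyl member. It sits directly on C3, an atom that gains a bond. The rest is shared. C3 also bears a methyl group and is double-bonded to C8, a methylene end. The other molecule, identical in both members, is the nitrile ylide: C2, a carbon with one hydrogen, is triple-bonded to positively charged N5, which is joined to C9, a methylene end with the negative charge. Two bonds form, C2-C3 and C9-C8, and none is drawn as breaking. C3-C8 drops to a single bond. Each product is a five-membered ring with one nitrogen and a carbon-nitrogen double bond, a cyclic imine. In it, C3 carries the methyl group and the changed group.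

One set of geometries, from B3LYP-D3(BJ)/def2-SVP, serves both levels; a barrier means, for both members, the height above the separated molecules; no lower barrier is named where the two lie within 1.0 kcal/mol; the numbers compared are electronic energies in the gas phase. At M06-2X/def2-TZVP one finds a barrier of 8.6 kcal/mol for the methylthio member and of 3.8 kcal/mol for the formyl member, a gap of 4.8 kcal/mol with the formyl member as the lower. For the methylthio member the barrier at ωB97M-V/def2-TZVP is 8.0 kcal/mol, for the formyl member it is 3.8 kcal/mol; between the two lies a gap of 4.2 kcal/mol, the formyl member being the lower. With the change of level the methylthio member's barrier moves by -0.6 kcal/mol and the formyl member's by 0.0 kcal/mol: the gap (the formyl member's barrier less the methylthio member's) goes from -4.8 kcal/mol to -4.2 kcal/mol and so moves by 0.6 kcal/mol. With 72 pairs of 93 reactions of this class counted, a single barrier moves by a median of 0.3 kcal/mol, the gap of a pair by a median of 0.2 kcal/mol, signs left aside; eight of ten gaps stay within 0.4 kcal/mol; the order that is called at M06-2X/def2-TZVP, in 62 pairs, stands at ωB97M-V/def2-TZVP in 59, is turned round in none and is too close to call in 3; the count takes in this pair too. As for a further pair of this class, take the gap at M06-2X/def2-TZVP as the estimate of the gap at ωB97M-V/def2-TZVP, usually to within 0.4 kcal/mol; against a gap's 0.2 kcal/mol, a barrier's own median move is 0.3 kcal/mol: more, but not twice as much; the 0.4 kcal/mol comes from the spread of the gaps' moves and says nothing of the error of either level. This pair's gap moves by 0.6 kcal/mol, beyond the allowance of 0.4 kcal/mol; the order of the two holds, with the formyl member the lower at M06-2X/def2-TZVP as at ωB97M-V/def2-TZVP.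

How often such an estimate holds was counted on some computed cases of the class; for further cases it may hold less often.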